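`CC(C)/[CH:3]=[N+:8](/C)[CH2-:2].Cl[C:4]#[CH:5]`

The ring in which the bonds change has five atoms, C2, N8, C3, C4 and C5, and the step that closes it is drawn as `CC(C)/[CH:3]=[N+:8](/C)[CH2-:2].Cl[C:4]#[CH:5]>>CC(C)[C@@H:3]1[N:8](C)[CH2:2][CH:5]=[C:4]1Cl`. The step drawn here, read from left to right, is a 1,3-dipolar cycloaddition of an azomethine ylide to an alkyne.

What comes in on the left? The azomethine ylide `[CH2-:2]/[N+:8](C)=[CH:3]\C(C)C` supplies three of the ring atoms. Its N8 carries a formal positive charge and is double-bonded to C3, while C2 is a methylene end with a formal negative charge. The alkyne `[CH:5]#[C:4]Cl` supplies the other two, C4 and C5, joined by a triple bond.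

What sits at the reacting atoms? C3 bears an isopropyl group and one hydrogen, and N8 bears a methyl group. On the alkyne, C4 bears chlorine and C5 bears one hydrogen.

What stands on the right? There is one molecule, `CC(C)[C@H:3]1[C:4](Cl)=[CH:5][CH2:2][N:8]1C`, a neutral five-membered ring that contains the nitrogen. It is drawn with one defined configuration at C3, which is a stereocentre here.

Which bonds are new? There are two: C3-C4 forms and C2-C5 forms. The carbon with the isopropyl group is now joined to the carbon with the chlorine, and the methylene end to the carbon with the hydrogen.

What is gone? C3-N8 drops to a single bond, and C4-C5 drops to a double bond. The formal charges on N8 and C2 are gone as well.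

The class is one in which two molecules become one; the two reaction energies told here are taken between the separate, relaxed molecules of the two sides, as the product side's energy less the reactant side's; energies, geometries and harmonic frequencies alike come from B3LYP-D3(BJ)/def2-SVP, gas phase. In electronic energy the reaction energy is -94.1 kcal/mol, with zero-point energy -88.8 kcal/mol: this step's correction comes to +5.3 kcal/mol. The correction is a change in zero-point energy, the energy that every vibration keeps even at absolute zero: one molecule made from two has more vibrations than the two had together. Over 22,029 computed steps of every class in which two molecules become one (up to 28 non-hydrogen atoms), the corrections centre on a median of +4.5 kcal/mol, with four in five between +3.4 kcal/mol and +5.6 kcal/mol; without a class to go by, the estimate is the electronic reaction energy plus 4.5 kcal/mol, give or take 1.1 kcal/mol. That count is mostly of cycloadditions, though, and a whole class of any kind can lie outside its margin. Counting this class alone, 482 steps give a median correction of +4.8 kcal/mol, four in five between +4.2 kcal/mol and +5.8 kcal/mol; this step's own correction lies inside that range. The reaction energy with zero-point energy of a further step of this class is estimated by its electronic reaction energy plus 4.8 kcal/mol, the margin being 1.0 kcal/mol, that range's farthest reach from its median; the two margins come from how far the corrections scatter; the error of the level itself is in neither. On this step, by the count of molecules alone, -94.1 kcal/mol plus 4.5 kcal/mol gives -89.6 kcal/mol, 0.8 kcal/mol from the computed -88.8 kcal/mol: inside the count's margin of 1.1 kcal/mol. The class's rule, worked likewise: -94.1 kcal/mol plus 4.8 kcal/mol gives -89.3 kcal/mol, 0.5 kcal/mol from the computed -88.8 kcal/mol, inside the class's margin of 1.0 kcal/mol; here the class's rule comes nearer.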